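`C[Si](C)(C)[c:8]1[cH:5][cH:6]o[cH:3]1.FC[CH:1]=[O:4]`

Both reactions start from the same aldehyde, `[O:4]=[CH:1]CF`, and from a furan ring carrying one group, and both are drawn with the same new connections. C3 and C6 are the two ring carbons beside the ring oxygen, C1 is the carbonyl carbon and O4 is the carbonyl oxygen. Written out with its labels, the trimethylsilyl case is `C[Si](C)(C)[c:8]1[cH:5][cH:6]o[cH:3]1.FC[CH:1]=[O:4]>>C[Si](C)(C)[C:8]1=[CH:5][C@H:6]2O[C@@H:3]1[C@H:1](CF)[O:4]2`. C3-C1 forms and C6-O4 forms. On the way, C1-O4 drops to a single bond and C8-C5 rises to a double bond.

The one thing that differs is the group on C8: trimethylsilyl in `C[Si](C)(C)[c:8]1[cH:5][cH:6]o[cH:3]1`, methoxy in `CO[c:8]1[cH:5][cH:6]o[cH:3]1`. C8 takes no new bond itself. It stands next to C3, which does, and C5 lies between it and C6. What does swapping the group do to the barrier? And with the group beside one reacting carbon, which of the two new bonds feels the swap?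

Unless something else is named, an energy here is an electronic energy at ωB97M-V/def2-TZVP on geometries from B3LYP-D3(BJ)/def2-SVP in the gas phase and a barrier is counted from the separated molecules. In the calculation, from the methoxy member to the trimethylsilyl member the barrier in electronic energy above the separated molecules at ωB97M-V/def2-TZVP//B3LYP-D3(BJ)/def2-SVP in the gas phase goes up by 5.0 kcal/mol, from 15.2 kcal/mol to 20.2 kcal/mol.

Now for a look at the two transition states. The transition state is central in both members. The charges are IAO charges and the bond orders are of Wiberg's kind, in the IAO basis, at B3LYP-D3(BJ)/def2-SVP.

The group stands next to C3. How far has C3-C1 come in each member? The two members are about the same in the share of its change in bond order that C3-C1 has made, the charge on C6 and the charge on C1, all at the transition state.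

That leaves the bond at the other end of the furan. How far has C6-O4 come? The share of its change in bond order that C6-O4 has made at the transition state of the trimethylsilyl member, 40%, is larger than that at the transition state of the methoxy member, 34%. Within each member, the two new bonds compare like this: C3-C1 is further along than C6-O4 at the transition state of the methoxy member, and at the transition state of the trimethylsilyl member, C6-O4 is less advanced than C3-C1.

What charge does the carbonyl oxygen carry on its way to C6? The charge on O4 at the transition state of the methoxy member, -0.54 e, is more negative than that at the transition state of the trimethylsilyl member, -0.50 e. At the carbon end of the furan, the methoxy member has 0.02 e on C3 at the transition state of the methoxy member, and the trimethylsilyl member has 0.04 e on C3 at the transition state of the trimethylsilyl member.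

Where does each reaction end up once the new ring system is closed? The reaction energy in electronic energy between the separate, relaxed molecules of the two sides at ωB97M-V/def2-TZVP//B3LYP-D3(BJ)/def2-SVP in the gas phase for the trimethylsilyl member, -2.9 kcal/mol, is higher than that for the methoxy member, -7.9 kcal/mol.

One last check uses the method that supplied the geometries: the barrier in electronic energy above the separated molecules at B3LYP-D3(BJ)/def2-SVP in the gas phase for the methoxy member, 12.8 kcal/mol, is lower than that for the trimethylsilyl member, 17.2 kcal/mol.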